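`[CH:6]#[N+:8][CH2-:3].COC(OC)[CH:2]=[C:4](C)C>>COC(OC)[C@@H:2]1[CH2:3][N:8]=[CH:6][C:4]1(C)C`

`[CH:6]#[N+:8][CH2-:3].CC(C)(C)[CH:2]=[C:4](C)C>>CC(C)(C)[C@H:2]1[CH2:3][N:8]=[CH:6][C:4]1(C)C`

As drawn, from left to right, either reaction is a 1,3-dipolar cycloaddition of a nitrile ylide to an alkene.

The single change between the two structures is the group on C2, an alkene carbon that gains a bond in the reaction: the dimethoxymethyl member carries there a carbon with one hydrogen and two methoxy groups, the tert-butyl member a carbon with three methyl groups. The rest of the drawing is common to both. The nitrile ylide is a chain of three heavy atoms: the terminal carbon C6 with one hydrogen, the central nitrogen N8 with a formal positive charge, and the methylene carbon C3 with a formal negative charge. In the alkene, C2 also bears one hydrogen and is double-bonded to C4, which carries two methyl groups. Two bonds form, C6-C4 and C3-C2, and C4-C2 drops to a single bond; no bond is marked as breaking. Each product is a neutral cyclic imine with a five-membered ring of four carbons and one nitrogen, its carbon-nitrogen double bond standing where the ylide had a triple bond. The ring runs C2, C3, N8, C6, C4, and the changed group stays on C2 as a substituent of the ring.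

Both kinds of energy are computed on one set of geometries, optimised at B3LYP-D3(BJ)/def2-SVP, with the harmonic frequencies from there; for either member a barrier is the height above the separated molecules; the numbers compared are barriers at B3LYP-D3(BJ)/def2-SVP in the gas phase; a gap is called only where it is larger than 1.0 kcal/mol; for the free energies every molecule counts as an ideal gas at 1 atm and 298.15 K; at the saddle point the two molecules move as one: of two molecules' translation and rotation only one molecule's is left, and the free energy counts that loss where the electronic energy does not.

The barriers in electronic energy are 5.2 kcal/mol for the dimethoxymethyl member and 9.1 kcal/mol for the tert-butyl member, a gap of 3.9 kcal/mol with the dimethoxymethyl member as the lower.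

For the dimethoxymethyl member the barrier in free energy is 19.6 kcal/mol, for the tert-butyl member it is 23.1 kcal/mol: the dimethoxymethyl member has the lower barrier, by 3.5 kcal/mol.

With the change of the kind of energy the dimethoxymethyl member's barrier moves by +14.4 kcal/mol and the tert-butyl member's by +14.0 kcal/mol; the gap between the two, counted as the tert-butyl member's barrier less the dimethoxymethyl member's, changes from +3.9 kcal/mol to +3.5 kcal/mol, by 0.4 kcal/mol.

Over 128 counted pairs, made of 130 reactions of this class, the same change of the kind of energy moves a barrier by 13.2 kcal/mol in the median and a pair's gap by 0.3 kcal/mol, sizes without sign; eight of ten gaps move by 0.7 kcal/mol or less; 94 of the pairs have a gap that is called in electronic energy: in free energy the order is kept in 92 of these, turned round in none and too close to call in 2; the class's count takes in this pair too.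

When a further pair of the class is taken up, what the gap is in electronic energy serves as the estimate in free energy, and eight of ten stay within 0.7 kcal/mol of that; a single barrier is another matter: its median move, 13.2 kcal/mol, is at least twice the gap's, 0.3 kcal/mol; how true the harmonic treatment is lies outside these numbers.

Here the gap moves by 0.4 kcal/mol, which is within the allowance of 0.7 kcal/mol; the order of the two holds, with the dimethoxymethyl member the lower in electronic energy as in free energy.

How often such an estimate holds was counted on some computed cases of the class; for further cases it may hold less often.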